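Notes to self on the amine plus carbodiimide step. What the forecaster could see: the two drawn structures, the list of bonds that change, the level and the medium. What it could not see: any number from the calculation. The reaction as drawn is `CC(C)[CH2:6][NH2:9].N=[C:3]=[NH:8]>>[H]/[N:9]=[CH:6]\C(C)C.[H]/N=[CH:3]\[NH2:8]`. For naming, partner A is `CC(C)[CH2:6][NH2:9]`, which bears H9, H6, C6 and N9, and partner B is `N=[C:3]=[NH:8]`, which bears C3 and N8.

Reading the drawing only. C6-H6 breaks and N9-H9 breaks, both on the same molecule. C3-H6 forms and N8-H9 forms on the other molecule. So two hydrogens change sides, the amine ends as an imine, and the heteroallene ends as `[H]/N=[CH:3]\[NH2:8]`. The reacting atoms H6, C6, N9, H9, N8 and C3 form a ring of six atoms at the transition state.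

Now the forecaster's line of thought, kept short. The forecaster pictured H6 moving from carbon to carbon with hydride character, and it thought of H9 as a proton passing between two nitrogens. It reasoned that the proton motion should be the easy one. The forecaster argued that the barrier should be set by the need to loosen a bond from carbon to hydrogen and a bond from nitrogen to hydrogen at once inside a cyclic arrangement. The forecaster judged that the energy balance should be near zero or mildly on the product side, so it expected a central transition state. It expected the proton transfer to be somewhat further along than the hydride transfer. The forecaster inferred from this that the new bond to C3 should still be long at the saddle point, and that the new bond to N8 should be closer to its final length.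

On to the calculated results, geometry to start with. The optimised saddle point has C3-H6 at 1.24 Å at the transition state, against C3-H6 at 1.10 Å at the product end of the path. The blind forecast of 1.45 Å for C3-H6 at the transition state is 0.21 Å longer than the calculated value. The other new bond comes out as N8-H9 at 1.65 Å. For that nitrogen contact, the forecast of 1.25 Å for N8-H9 is 0.40 Å shorter than the calculated value. The two bonds being given up stand as C6-H6 at 1.47 Å and N9-H9 at 1.09 Å.

How far has each bond come? A convention is needed: by bond order is meant the Wiberg bond order in the IAO basis, by charge the IAO charge, at B3LYP-D3(BJ)/def2-SVP. In these terms C3-H6 has covered 63% of the way to its product bond order at the transition state, and N8-H9 has covered 23% of the way to its product bond order. On the side of partner A, C6-H6 has covered 64% of the way to its product bond order, while N9-H9 has covered 26% of the way to its product bond order. The forecast that the proton transfer would be further along does not hold: the hydride transfer is ahead. Over the whole set, the four forming and breaking bonds have made 44% of their change in bond order on average. Position of the saddle point: the blind forecast that the transition state would be central holds: the saddle point is central.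

Energy comes at the end. Convention for it: what follows is electronic energy at ωB97M-V/def2-TZVP on geometries from B3LYP-D3(BJ)/def2-SVP in the gas phase wherever nothing else is named, with each barrier counted from the separated molecules. The balance of the step is a 0.9 kcal/mol reaction energy in electronic energy between the separate, relaxed molecules of the two sides at ωB97M-V/def2-TZVP//B3LYP-D3(BJ)/def2-SVP in the gas phase. The climb to the saddle point is a 43.7 kcal/mol barrier in electronic energy above the separated molecules at ωB97M-V/def2-TZVP//B3LYP-D3(BJ)/def2-SVP in the gas phase. The blind forecast of 32.0 kcal/mol for the barrier in electronic energy above the separated molecules at ωB97M-V/def2-TZVP//B3LYP-D3(BJ)/def2-SVP in the gas phase lies 11.7 kcal/mol under the calculated value.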